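`C[C@:2](C(F)(F)C(F)(F)F)([CH2:9][CH:1]=[CH2:3])[CH:6]=[CH2:5]>>C/[C:2](C(F)(F)C(F)(F)F)=[CH:6]\[CH2:5][CH2:3][CH:1]=[CH2:9]`

`COC[C@:2](C)([CH2:9][CH:1]=[CH2:3])[CH:6]=[CH2:5]>>COC/[C:2](C)=[CH:6]/[CH2:5][CH2:3][CH:1]=[CH2:9]`

The two reactions shown share their class: either one, taken from left to right as drawn, is a Cope rearrangement.

The single change between the two structures is the group on C2: the pentafluoroethyl member carries a pentafluoroethyl group there, and the methoxymethyl member carries a methoxymethyl group. On the left-hand side of each reaction stands an open-chain diene. Its C2 is a quaternary carbon with four carbon substituents: the changed group, a methyl group, a vinyl unit with its double bond between C6 and C5, and an allyl unit attached through C9, with its double bond between C1 and C3. On the right-hand side stands an isomeric open-chain diene, in which C5 and C3 are joined within one chain. The bond changes as drawn are the same for both members. C3-C5 forms. C9-C2 breaks. C1-C9 rises to a double bond and C2-C6 rises to a double bond, while C3-C1 drops to a single bond and C6-C5 drops to a single bond. The changed group sits directly on C2 on both sides, an atom whose bonds change: on the left-hand side C2 is one end of C9-C2, and on the right-hand side it is one end of the double bond C2-C6.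

For both members the reaction energy is taken between the reactant and the product, each at its lowest located minimum, right-hand side less left-hand side; two reaction energies within 1.0 kcal/mol of each other are too close to call; otherwise the more negative one is named as the lower; the four reaction energies are electronic energies, computed at B3LYP-D3(BJ)/def2-SVP; structures are not part of the comparison: reactants and products are the gas-phase ones in both media. In the gas phase, -4.6 kcal/mol is computed as the reaction energy of the pentafluoroethyl member, -1.9 kcal/mol as that of the methoxymethyl member, so that the pentafluoroethyl member lies 2.7 kcal/mol lower. In a conductor-like polarizable continuum model of acetonitrile the reaction energy of the pentafluoroethyl member is -4.6 kcal/mol and that of the methoxymethyl member -2.4 kcal/mol; the two differ by 2.2 kcal/mol, with the pentafluoroethyl member the lower. The difference, the methoxymethyl member's reaction energy less the pentafluoroethyl member's, is what a formal exchange would cost or give: the methoxymethyl member's reaction forwards together with the pentafluoroethyl member's backwards. As the medium changes, the pentafluoroethyl member's reaction energy shifts by 0.0 kcal/mol, the methoxymethyl member's by -0.5 kcal/mol; with its sign, the difference is +2.7 kcal/mol before and +2.2 kcal/mol after the change, 0.5 kcal/mol apart. Within the class (218 counted pairs from 172 reactions), one reaction energy shifts by 0.3 kcal/mol and a pair's difference by 0.3 kcal/mol (median sizes); in eight pairs out of ten the difference changes by 0.7 kcal/mol at most; a lower member can be named in the gas phase in 157 pairs: in the conductor-like model of acetonitrile the same member is lower in 147, the other in none, and the call is too close in 10; this pair is part of that count. For one more pair from the class, carry the difference in the gas phase over unchanged; eight times out of ten the difference in the conductor-like model of acetonitrile lies within 0.7 kcal/mol of that; the ranking is kept in 147 of 157 ranked pairs; in this class one reaction energy alone shifts no more than a difference changes: 0.3 kcal/mol against 0.3 kcal/mol in the median; the accuracy of the continuum model is not what these counts test. Carried over unchanged, this pair's difference would be off by 0.5 kcal/mol, within the 0.7 kcal/mol allowed; and the pentafluoroethyl member keeps the lower reaction energy from the gas phase to the conductor-like model of acetonitrile.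

How often such an estimate holds was counted on some computed cases of the class; for further cases it may hold less often.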